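Notes to self on the imine plus enol step. The forecaster could see the two drawn molecules, the list of bonds that change, the method and the medium. It could see no energy, no length and no bond order from the calculation.

What the drawings show: partner A is `C[C:9]([CH3:2])=[CH:3]O`, which bears C2, C3, H2 and C9, and partner B is `[H]/[N:8]=[CH:4]\C`, which bears C4 and N8. In the labelled form the step is `[H]/[N:8]=[CH:4]\C.C[C:9](=[CH:3]O)[CH3:2]>>C[C:9]([CH:3](O)[CH:4](C)[NH2:8])=[CH2:2]`. C3-C4 forms, H2-N8 forms, and C2-H2 breaks. C9-C3 drops to a single bond, C2-C9 rises to a double bond, and C4-N8 drops to a single bond. The reacting atoms close a ring of six atoms at the transition state.

Now the forecast, retold briefly. The forecaster pictured a hydrogen shift and a carbon-carbon coupling passing through one cyclic arrangement. It reasoned that the hydroxyl group on C3 should make that carbon a good nucleophile (a mistake, since an enol's nucleophilic carbon is the far one, here C9), and that the imine carbon C4 should be a reasonable electrophile. The forecaster concluded that this pairing should be easier than the same reaction between two plain alkenes. It also argued that no acid was there to activate the imine, and that two pi bonds and a hydrogen transfer would have to reorganise at once. From this the forecaster expected the barrier to stay well away from an easy one. The forecaster thought that the step would release energy yet remain demanding, so it guessed a central transition state. H2 was expected to lie roughly midway between C2 and N8. The forecaster reasoned that H2 should stand slightly closer to N8, since it thought that a bond from nitrogen to hydrogen would be the shorter one at equilibrium.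

On to the calculation, geometry before energy. For the bond from nitrogen to the moving hydrogen, the optimised saddle point has an H2-N8 distance of 1.27 Å at the transition state. The forecast of 1.35 Å for H2-N8 was 0.08 Å too long, which counts as a hit. On the carbon side of the same hydrogen, the structure shows a C2-H2 distance of 1.42 Å. For that length, the forecast of 1.38 Å for C2-H2 was 0.04 Å too short, which counts as a hit. The remaining new bond comes with a C3-C4 distance of 2.26 Å.

How far have the bonds come? A convention is needed here: bond orders are Wiberg bond orders in the IAO basis, at B3LYP-D3(BJ)/def2-SVP. By that count, C3-C4 has made 34% of its change in bond order at the transition state, while H2-N8 has made 54% of its change in bond order. For the breaking bond, C2-H2 has made 57% of its change in bond order. On average the three forming and breaking bonds stand at 48% of their change in bond order. As to where the saddle point lies along the change, the blind forecast that the transition state would be central holds: this is a central transition state.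

Then the energy, and its convention: what follows is electronic energy at ωB97M-V/def2-TZVP on geometries from B3LYP-D3(BJ)/def2-SVP in the gas phase wherever nothing else is named, with each barrier counted from the separated molecules. The geometry method itself gives a barrier of 24.3 kcal/mol in electronic energy above the separated molecules at B3LYP-D3(BJ)/def2-SVP in the gas phase. The number to keep in mind is a barrier of 32.9 kcal/mol in electronic energy above the separated molecules at ωB97M-V/def2-TZVP//B3LYP-D3(BJ)/def2-SVP in the gas phase. Against that value, the blind forecast of 30.0 kcal/mol for the barrier in electronic energy above the separated molecules at ωB97M-V/def2-TZVP//B3LYP-D3(BJ)/def2-SVP in the gas phase was 2.9 kcal/mol too low.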